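What can be read off the drawing alone? The reactant `O[c:6]1[n:2][cH:4][nH:8][cH:5]1` is a five-membered ring of three carbons and two nitrogens. C6 carries a hydroxyl group and sits between N2 and C5. N8 bears a hydrogen and is bonded to C4 and to C5. C4 stands between the two nitrogens and carries a hydrogen of its own. The product `[H]/[N:8]=[CH:5]/[C-:6](O)[N+:2]#[CH:4]` is an open chain, drawn with a negative formal charge on C6 and a positive one on N2.

Which bonds must change? N8-C4 breaks, and that opens the ring. No new bond is drawn in its place. In the drawn product N8 is doubly bonded to C5, and C4 is the triply bonded end atom on N2. All five ring atoms take part in the transition state.

What would one expect with nothing but these drawings? The forecaster reasoned that the breaking bond belongs to a delocalized ring system whose stabilization would be lost along the way. It reasoned that the charge-separated open chain would be poorly stabilized, so the opening should cost a great deal. With a bond cleaved and nothing formed to pay for it, the forecaster expected a transition state that looks like the open chain. The forecaster thought that the electrons would reorganize continuously as the one bond stretches, so the path should have no intermediate shelf.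

Before any number is quoted, what do the numbers mean? For the energies, unless something else is named, an energy here is an electronic energy at B3LYP-D3(BJ)/def2-SVP in the gas phase, and a barrier is counted from the minimum at the reactant end of the path. For the bonds, bond orders are Wiberg bond orders in the IAO basis.

The thing to watch is the distance between N8 and C4 and what the stretching has cost. Along the path, 27% into the stretch of the path in which the bonds change, the electronic energy at B3LYP-D3(BJ)/def2-SVP in the gas phase stands at 43.0 kcal/mol above the minimum at the reactant end of the path; N8-C4 is 1.80 Å long (bond order 0.91).

How far must the ring open until the energy stops going up? The next place to look is the top of the profile, where the calculation gives this state of the molecule: 85% into that stretch the energy stands at 69.3 kcal/mol; N8-C4 is 2.62 Å long (bond order 0.20).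

Where does the transition state lie among the bond changes? The calculation says that the transition state lies at 85% of the stretch of the path in which the bonds change. On that question, the blind forecast that the transition state would be late holds: judged by how far the bond changes have come, the transition state is late.

Does anything interrupt the ascent? On the form of the profile, the forecast that the path would run in one stage holds: the path has a single stage.

How high is the top? The calculation gives a barrier of 69.3 kcal/mol in electronic energy above the minimum at the reactant end of the path at B3LYP-D3(BJ)/def2-SVP in the gas phase. Does a second method on the same geometry give another figure? It gives a barrier of 74.1 kcal/mol in electronic energy above the minimum at the reactant end of the path at ωB97M-V/def2-TZVP//B3LYP-D3(BJ)/def2-SVP in the gas phase. On the height of the top, the blind forecast of 75.0 kcal/mol for the barrier in electronic energy above the minimum at the reactant end of the path at B3LYP-D3(BJ)/def2-SVP in the gas phase came out 5.7 kcal/mol too high.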